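Let us begin with what is drawn on the board. The furan `CC(=O)N[c:7]1o[cH:5][cH:9][cH:1]1` carries an acetamido nitrogen on C7, while C5, the other carbon bonded to the ring oxygen, carries only hydrogen. The 3-furyl member brings the aldehyde `c1cc(C[CH:2]=[O:3])co1`, where C2 is joined to a methylene group that holds the 3-furyl ring. The fluoro member brings `FC[CH:2]=[O:3]`, with fluorine on that methylene. The whole step, for the 3-furyl member, reads `CC(=O)N[c:7]1o[cH:5][cH:9][cH:1]1.c1cc(C[CH:2]=[O:3])co1>>CC(=O)N[C@@:7]12O[C@@H:5]([CH:9]=[CH:1]1)[O:3][C@@H:2]2Cc1ccoc1`. Two bonds form in the same step, C7-C2 and C5-O3. C2-O3 drops to a single bond, C7-C1 and C9-C5 drop to single bonds, and C1-C9 rises to a double bond. At the transition state the reacting atoms form a ring of six atoms, exo in both members. So the one change stands on the methylene next to C2, an atom that takes on a new bond.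

What should that change do? The forecaster reasoned that the amide nitrogen would make the furan the electron-rich partner. It thought the barrier would depend mainly on how good an acceptor C2 would be. The forecaster expected fluorine to pull electron density through the methylene and make C2 a better target for C7. It judged that the furylmethyl group would be roughly neutral and would cost some flexibility in the approach. The forecaster concluded that the fluoro member should have the lower barrier. It reasoned that the saturated carbon between fluorine and C2 would weaken that pull and would limit the gap between the members.

Unless something else is named, barriers are counted from the separated molecules and given in electronic energy, in the gas phase, at ωB97M-V/def2-TZVP//B3LYP-D3(BJ)/def2-SVP. The blind forecast that the fluoro member would have the lower barrier holds: the barrier in electronic energy above the separated molecules at ωB97M-V/def2-TZVP//B3LYP-D3(BJ)/def2-SVP in the gas phase for the 3-furyl member, 24.0 kcal/mol, is higher than that for the fluoro member, 19.1 kcal/mol. On the size of the effect, the blind forecast of 2.5 kcal/mol for the gap by which the fluoro member would lie below the other, both barriers taken in electronic energy above the separated molecules at ωB97M-V/def2-TZVP//B3LYP-D3(BJ)/def2-SVP in the gas phase, came out 2.4 kcal/mol too small. Going from the 3-furyl member to the fluoro member, the barrier in electronic energy above the separated molecules at ωB97M-V/def2-TZVP//B3LYP-D3(BJ)/def2-SVP in the gas phase of the fluoro member lies 4.9 kcal/mol below that of the 3-furyl member.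

Now we look at the two transition states, one bond at a time, beginning with C7-C2, the bond that closes on C2. The saddle point of the 3-furyl member has C7-C2 at 1.90 Å and C5-O3 at 1.97 Å at the transition state of the 3-furyl member, and that of the fluoro member has C7-C2 at 1.89 Å and C5-O3 at 2.06 Å at the transition state of the fluoro member. Bond orders are Wiberg bond orders in the IAO basis, at B3LYP-D3(BJ)/def2-SVP. The two members are about the same in the C7-C2 distance, the share of its change in bond order that C7-C2 has made and the share of its change in bond order that C5-O3 has made, all at the transition state.

That leaves the distance across the other end of the ring. Here C5-O3 at the transition state of the 3-furyl member, 1.97 Å, is shorter than that bond at the transition state of the fluoro member, 2.06 Å. Within the fluoro member, the two bonds compare like this: at the transition state of the fluoro member, C7-C2 is further along than C5-O3. As for the place on the path, the transition state is central in both members.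

Where does the step end? The reaction energy in electronic energy between the separate, relaxed molecules of the two sides at ωB97M-V/def2-TZVP//B3LYP-D3(BJ)/def2-SVP in the gas phase for the 3-furyl member, -2.2 kcal/mol, is higher than that for the fluoro member, -4.0 kcal/mol. We can also read the pair of barriers at the geometry's own level: the barrier in electronic energy above the separated molecules at B3LYP-D3(BJ)/def2-SVP in the gas phase for the fluoro member, 16.2 kcal/mol, is lower than that for the 3-furyl member, 22.0 kcal/mol.

And the C5-O3 distance at the transition state: how does it go with the barrier here?

In this pair the lower barrier in electronic energy above the separated molecules at ωB97M-V/def2-TZVP//B3LYP-D3(BJ)/def2-SVP in the gas phase goes with the longer C5-O3 distance at the transition state.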